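We start with what stands on the board. The dipole `C/[N+:2]([O-:4])=[CH:6]/C1CC1` has a methyl group on N2, a cyclopropyl group on C6, and O4 at its other end. The alkene `C/[CH:8]=[CH:1]\OC(F)(F)F` has a methyl group on C8 and the trifluoromethoxy group on C1. The second member takes the alkene `C/[CH:8]=[CH:1]\C(F)(F)F`, with the trifluoromethyl group on C1, and nothing else changes. In the trifluoromethoxy member an oxygen stands directly on C1 and the fluorinated carbon is one atom further out, while in the trifluoromethyl member the fluorinated carbon stands on C1 itself.

Now we write out the reaction: `C/[N+:2]([O-:4])=[CH:6]/C1CC1.C/[CH:8]=[CH:1]\OC(F)(F)F>>C[N:2]1[O:4][C@H:8](C)[C@H:1](OC(F)(F)F)[C@H:6]1C1CC1`. Two bonds form, C6-C1 and O4-C8, and a ring of five atoms closes. C6-N2 and C1-C8 each drop to a single bond. The varied group sits on C1, an atom that gains a bond, and C6, at the other end of that new bond, holds the cyclopropyl group.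

What should the change do? The forecaster reasoned that both groups would pull electron density out of the alkene, and it thought the trifluoromethyl group would pull somewhat more strongly. The forecaster argued that the oxygen on C1 would still give a little back-donation from its lone pairs. The forecaster reasoned that this oxygen would hold the fluorinated carbon away from the reacting centre, and it judged that the contact with the cyclopropyl group on C6 would ease. The forecaster concluded that the trifluoromethoxy member should have the lower barrier, and it guessed a definite gap between the two.

Unless something else is named, barriers are counted from the separated molecules and given in electronic energy, in the gas phase, at ωB97M-V/def2-TZVP//B3LYP-D3(BJ)/def2-SVP. The blind forecast that the trifluoromethoxy member would have the lower barrier does not hold: the barrier in electronic energy above the separated molecules at ωB97M-V/def2-TZVP//B3LYP-D3(BJ)/def2-SVP in the gas phase for the trifluoromethyl member, 10.0 kcal/mol, is lower than that for the trifluoromethoxy member, 14.7 kcal/mol. On the size of the gap, the blind forecast of 1.5 kcal/mol for the gap by which the trifluoromethoxy member would lie below the other, both barriers taken in electronic energy above the separated molecules at ωB97M-V/def2-TZVP//B3LYP-D3(BJ)/def2-SVP in the gas phase, came out 6.2 kcal/mol too large.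

Setting the two members side by side, the barrier in electronic energy above the separated molecules at ωB97M-V/def2-TZVP//B3LYP-D3(BJ)/def2-SVP in the gas phase of the trifluoromethyl member lies 4.7 kcal/mol below that of the trifluoromethoxy member. A second pair of barriers stands beside it: the barrier in electronic energy above the separated molecules at B3LYP-D3(BJ)/def2-SVP in the gas phase for the trifluoromethyl member, 3.8 kcal/mol, is lower than that for the trifluoromethoxy member, 9.5 kcal/mol.

Let us go to the two transition states, both endo, and take the bonds one at a time. Our question goes to C6-C1, the new bond at the atom with the varied group. C6-C1 at the transition state of the trifluoromethoxy member, 2.14 Å, is shorter than that bond at the transition state of the trifluoromethyl member, 2.21 Å. Across the ring, at the other new bond, O4-C8 at the transition state of the trifluoromethyl member, 2.01 Å, is shorter than that bond at the transition state of the trifluoromethoxy member, 2.09 Å.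

Next we ask how far each bond has come, and the bond orders are of Wiberg's kind, in the IAO basis, at B3LYP-D3(BJ)/def2-SVP. The two members are about the same in the share of its change in bond order that C6-C1 has made and the share of its change in bond order that O4-C8 has made, all at the transition state. Within the trifluoromethyl member, O4-C8 and C6-C1 are about equally far along at the transition state of the trifluoromethyl member.

The step ends in `C[C@H]1ON(C)[C@H](C2CC2)[C@H]1OC(F)(F)F` for the trifluoromethoxy member and in `C[C@@H]1ON(C)[C@@H](C2CC2)[C@@H]1C(F)(F)F` for the trifluoromethyl member. Between the two ends of the step, the reaction energy in electronic energy between the separate, relaxed molecules of the two sides at ωB97M-V/def2-TZVP//B3LYP-D3(BJ)/def2-SVP in the gas phase for the trifluoromethyl member, -34.7 kcal/mol, is higher than that for the trifluoromethoxy member, -36.4 kcal/mol.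

Does the C6-C1 distance go along with the barrier in this pair?

In this pair the lower barrier in electronic energy above the separated molecules at ωB97M-V/def2-TZVP//B3LYP-D3(BJ)/def2-SVP in the gas phase goes with the longer C6-C1 distance at the transition state.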